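`C[C:8](C)([CH:9]=O)[CH2:2][CH:5]=O`

Four atoms carry everything that happens here: C8, C9, C5 and C2, and at the saddle point they form a ring of four atoms. What stands where at the start? In `C[C:8](C)([CH:9]=O)[CH2:2][CH:5]=O` the carbon C8 bears two methyl groups, the aldehyde carbon C9 and the methylene carbon C2, and C2 in turn holds the second aldehyde carbon C5. The products are `C[C:8](C)=[CH2:2]` and `O=[CH:5][CH:9]=O`. Reading one side against the other gives the list of changes. C8-C9 breaks and C2-C5 breaks, so both aldehyde groups are cut off the carbon chain. C9-C5 forms, joining the two aldehyde carbons into the dialdehyde. C8-C2 rises to a double bond, and what remains of the chain is the alkene.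

So much can be read from the drawings. What has to be known next is the height of the saddle point, and a height means nothing until its terms are fixed. Which kind of energy, in which medium, counted from where? To settle that once: unless something else is named, an energy here is an electronic energy at B3LYP-D3(BJ)/def2-SVP in the gas phase, and a barrier is counted from the minimum at the reactant end of the path. This is also the level at which the saddle point and the minima on both sides were optimised; every other level named below is a single point on those structures.

How high is the barrier at the geometry's own level, and what do the other three levels make of the same structures? Taking the levels by name, on the geometries optimised at B3LYP-D3(BJ)/def2-SVP, the saddle point's and those of the minima on both sides, the barrier in electronic energy above the minimum at the reactant end of the path in the gas phase comes to 69.9 kcal/mol at B3LYP-D3(BJ)/def2-SVP, 70.3 kcal/mol at B3LYP/def2-SVP, 74.1 kcal/mol at M06-2X/def2-TZVP and 74.6 kcal/mol at ωB97M-V/def2-TZVP.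

A barrier is only one side of the matter. Where does the product end of the path lie against the reactant end? The geometry's own level yields a reaction energy of 25.1 kcal/mol in electronic energy between the minima at the two ends of the path at B3LYP-D3(BJ)/def2-SVP in the gas phase. Leaving out the dispersion term, one obtains a reaction energy of 23.7 kcal/mol in electronic energy between the minima at the two ends of the path at B3LYP/def2-SVP//B3LYP-D3(BJ)/def2-SVP in the gas phase. The third level returns a reaction energy of 25.8 kcal/mol in electronic energy between the minima at the two ends of the path at M06-2X/def2-TZVP//B3LYP-D3(BJ)/def2-SVP in the gas phase. The fourth comes out with a reaction energy of 26.6 kcal/mol in electronic energy between the minima at the two ends of the path at ωB97M-V/def2-TZVP//B3LYP-D3(BJ)/def2-SVP in the gas phase.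

What remains to be asked is how each barrier stands against that of the geometry's own level, and in which direction. In the same order of levels, set against B3LYP-D3(BJ)/def2-SVP, B3LYP/def2-SVP//B3LYP-D3(BJ)/def2-SVP moves the barrier, counted from the minimum at the reactant end of the path, by 0.4 kcal/mol, which counts as about the same, both in electronic energy in the gas phase. For the next level, set against B3LYP-D3(BJ)/def2-SVP, M06-2X/def2-TZVP//B3LYP-D3(BJ)/def2-SVP raises the barrier, counted from the minimum at the reactant end of the path, by 4.2 kcal/mol, both in electronic energy in the gas phase. And for the fourth, set against B3LYP-D3(BJ)/def2-SVP, ωB97M-V/def2-TZVP//B3LYP-D3(BJ)/def2-SVP raises the barrier, counted from the minimum at the reactant end of the path, by 4.7 kcal/mol, both in electronic energy in the gas phase.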